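In `N#C[C:8]1(C#N)[CH2:5][N:6]1c1ccc(-c2cc(F)cc(F)c2)cc1>>N#C[C-:8](C#N)[N+:6](c1ccc(-c2cc(F)cc(F)c2)cc1)=[CH2:5]`, the reactant holds a three-membered ring made of C8, C5 and N6, an aziridine. C8 carries two cyano groups and bears no hydrogen. C5 is a methylene group, with two hydrogens outside the ring. N6 carries a phenyl ring, and at the para position of that ring stands a second phenyl ring with a fluorine atom at each of its two meta positions. Neither the fluorine atoms nor the second phenyl ring is bonded to an atom of the aziridine. The product contains the same atoms, so reactant and product are isomers, and a single molecule undergoes the step with no partner. In the two drawings, C8 and C5 are bonded in the reactant and apart in the product, so the ring is open and the chain runs C5, N6, C8. C8 and N6 stay bonded to each other. As drawn with curved arrows, C8-C5 breaks with its electron pair staying on C8 as a lone pair, and the lone pair of N6 goes into N6-C5, which rises to a double bond. The product therefore bears a formal positive charge on N6 and a formal negative charge on C8, while the reactant bears no formal charges. C8 has four bonded neighbours in the reactant and three in the product, and C5 shows the same change of count. N6 has three bonded neighbours in both structures. How high is the barrier to this ring opening? Each number in a solvent rests on single points at the gas-phase geometries, in electronic energy at B3LYP-D3(BJ)/def2-SVP, and is set against the gas phase; the barrier is counted from the minimum at the reactant end of the path; up to 0.5 kcal/mol counts as about the same. The calculation gives the opening of the ring a barrier of 24.4 kcal/mol in the gas phase. The two cyano groups stay on C8 at both ends of the step. Acetonitrile lowers the barrier by 2.1 kcal/mol in the conductor-like model and lowers it by 1.9 kcal/mol in SMD. Toluene lowers the barrier by 1.0 kcal/mol in the conductor-like model and lowers it by 1.3 kcal/mol in SMD. The aryl group stays on N6 at both ends of the step. In the conductor-like model the barrier comes out 1.1 kcal/mol lower in acetonitrile than in toluene. By charge is meant the IAO charge. The labelled atoms are the ring atoms C8, C5 and N6 as drawn, and at them C8-C5 breaks and N6-C5 rises to a double bond. At the transition state the labelled atoms bear 0.16 e less charge, signs aside, than at the reactant end of the path. Of every 100 steps computed alike whose labelled atoms bear over 0.10 e less charge, signs aside, at the transition state, acetonitrile in the conductor-like model lowers the barrier in 30, leaves it about the same in 35 and raises it in 35: this step is one of the 30 with the lower barrier; in SMD acetonitrile lowers this step's barrier. B3LYP-D3(BJ)/def2-SVP puts this step's gas-phase barrier too low: on the same geometries ωB97M-V/def2-TZVP gives 32.5 kcal/mol.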